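`CO/[C:3]([C:6](=[OH+])[CH:8]=[CH2:4])=[CH:5]\C(C)(C)C`

Which bonds have to be made and broken among C3, C4, C5, C6 and C8 is read from the reaction as drawn: `CO/[C:3]([C:6](=[OH+])[CH:8]=[CH2:4])=[CH:5]\C(C)(C)C>>CO[C:3]1=[C:6](O)[CH+:8][CH2:4][C@@H:5]1C(C)(C)C`. As drawn, from left to right, this step is a Nazarov cyclisation. The reactant is an open-chain cation whose reacting atoms run in the sequence C4, C8, C6, C3, C5. C4 is a terminal methylene end, double-bonded to C8, which carries one hydrogen. C8 is attached to C6, the carbon of a carbonyl group whose oxygen bears a proton and the formal positive charge. On its other side C6 is attached to C3. C3 carries a methoxy group and is double-bonded to C5, and C5 carries one hydrogen and a tert-butyl group. The two carbon-carbon double bonds therefore stand on either side of C6, and the two ends of this sequence, C4 and C5, share no bond in the reactant. One new bond is needed: C4-C5 forms, joining those two ends. The drawing shows no bond breaking. In the same step, C4-C8 drops to a single bond and C3-C5 drops to a single bond. The product has a new ring of five carbon atoms, C3, C6, C8, C4 and C5. In that ring a double bond joins C3 and C6, with the methoxy group on C3 and a hydroxyl group on C6. The formal positive charge stands on C8, which bears one hydrogen. C4 is a ring methylene, and C5 bears one hydrogen and the tert-butyl group, with its configuration drawn as a defined stereocentre. B3LYP-D3(BJ)/def2-SVP, gas phase, for energies, geometries and harmonic frequencies alike; in this class one molecule passes through the saddle point, and both barriers count from the reactant at its lowest located minimum. Added here is the change in zero-point energy, the energy that a molecule's vibrations keep even at absolute zero. This reaction's barrier: 14.4 kcal/mol in electronic energy, 13.8 kcal/mol with zero-point energy; the correction is -0.6 kcal/mol. Four in five of 133 counted reactions of the class show a correction from -1.0 kcal/mol to -0.5 kcal/mol, median -0.8 kcal/mol. Taking 0.8 kcal/mol off the electronic barrier of each of these reactions gave the one with zero-point energy to within 0.3 kcal/mol in at least four cases in five: the margin to keep. For this reaction the median correction gives 13.6 kcal/mol, the computed barrier 13.8 kcal/mol: a gap of 0.2 kcal/mol, inside the margin.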